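Cyclobutyl member as drawn: `Cl[B:7](Cl)[CH2:8]/[CH:1]=[CH:6]/C1CCC1>>Cl[B:7](Cl)[C@@H:6](C1CCC1)[CH:1]=[CH2:8]`. Trimethylsilyl member as drawn: `C[Si](C)(C)/[CH:6]=[CH:1]/[CH2:8][B:7](Cl)Cl>>C[Si](C)(C)[C@H:6]([CH:1]=[CH2:8])[B:7](Cl)Cl`. In both, B7 carries two chlorines and sits on the methylene carbon C8. C8 is joined to C1, and C1 is double-bonded to C6. The varied group stands on C6, an atom that gains a bond. The cyclobutyl ring is a four-membered carbon ring joined to C6 through one of its carbons, and the trimethylsilyl group puts a silicon with three methyls on C6. Reading the drawn step: B7-C6 forms, B7-C8 breaks, C8-C1 rises to a double bond and C1-C6 drops to a single bond. In the product C6 carries boron, the varied group, a hydrogen and C1.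

The forecaster pictured negative character on the allyl fragment at the transition state. It thought the cyclobutyl group would act close to a plain alkyl reference. The forecaster reasoned that silicon on C6 should stabilise negative character on that carbon. It judged that the long carbon-silicon bond would hold the three methyl groups away from the arriving boron. It argued that the pi bond at C6 in the silyl reactant should be easier for boron to engage. The forecaster concluded that the trimethylsilyl member would have the lower barrier, and it guessed a size for the gap.

Here the level is ωB97M-V/def2-TZVP//B3LYP-D3(BJ)/def2-SVP in the gas phase, energies are told in electronic energy and a barrier is measured from the reactant at its lowest located minimum, save where something else is named. The blind forecast that the trimethylsilyl member would have the lower barrier holds: the barrier in electronic energy above the reactant at its lowest located minimum at ωB97M-V/def2-TZVP//B3LYP-D3(BJ)/def2-SVP in the gas phase for the cyclobutyl member, 20.9 kcal/mol, is higher than that for the trimethylsilyl member, 19.0 kcal/mol. On the margin, the blind forecast of 2.5 kcal/mol for the gap by which the trimethylsilyl member would lie below the other, both barriers taken in electronic energy above the reactant at its lowest located minimum at ωB97M-V/def2-TZVP//B3LYP-D3(BJ)/def2-SVP in the gas phase, came out 0.6 kcal/mol too large, which counts as a hit. With the group on C6 as the one change, the barrier in electronic energy above the reactant at its lowest located minimum at ωB97M-V/def2-TZVP//B3LYP-D3(BJ)/def2-SVP in the gas phase of the cyclobutyl member lies 1.9 kcal/mol above that of the trimethylsilyl member.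

Now the two transition states. Start at C6, where boron arrives and the varied group sits. By bond order is meant the Wiberg bond order in the IAO basis, by charge the IAO charge, at B3LYP-D3(BJ)/def2-SVP. The share of its change in bond order that B7-C6 has made at the transition state of the cyclobutyl member, 66%, is larger than that at the transition state of the trimethylsilyl member, 58%. Inside each member, at the transition state of the cyclobutyl member, B7-C6 is further along than B7-C8, and B7-C6 is further along than B7-C8 at the transition state of the trimethylsilyl member. Next, the charge on that same carbon. The charge on C6 at the transition state of the cyclobutyl member, -0.18 e, is more positive than that at the transition state of the trimethylsilyl member, -0.47 e. Over at the departing end of the shift, the two members are about the same in the share of its change in bond order that B7-C8 has made, the charge on B7 and the charge on C8, all at the transition state. As for the place of the saddle point on the path, the transition state is central in both members.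

At the end of the path, the reaction energy in electronic energy between the reactant and the product, each at its lowest located minimum at ωB97M-V/def2-TZVP//B3LYP-D3(BJ)/def2-SVP in the gas phase for the trimethylsilyl member, -4.9 kcal/mol, is lower than that for the cyclobutyl member, 1.8 kcal/mol. For later comparison, the barrier in electronic energy above the reactant at its lowest located minimum at B3LYP-D3(BJ)/def2-SVP in the gas phase for the trimethylsilyl member, 21.2 kcal/mol, is lower than that for the cyclobutyl member, 23.8 kcal/mol.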